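From `CC(C)C[C-:3]([CH:8]=[CH2:6])[N+:5]#[C:1]C>>CC(C)C[C:3]1=[CH:8][CH2:6][C:1](C)=[N:5]1` the bond to be made is C1-C6, and the bonds to be broken are none: every other change between the atoms is a change of order.

The step drawn here, read from left to right, is a 1,5-electrocyclisation of a C-vinyl nitrile ylide.

What is the reactant? `[CH2:6]=[CH:8][C-:3](CC(C)C)[N+:5]#[C:1]C` is an open chain with a formal negative charge on C3 and a formal positive charge on N5. C3 has three neighbours: the isobutyl group, the vinyl carbon C8 and the nitrogen N5. N5 is triple-bonded to C1, and C1 bears a methyl group.

Which atoms have to meet? The path from C6 through C8, C3 and N5 to C1 runs over five atoms, and C6 and C1 stand at its two ends. C6 is the methylene end of the vinyl group, with two hydrogens. C8 bears one hydrogen, and C3 bears none.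

What becomes of the bonds between those two ends? C8-C6 drops to a single bond. C3-C8 rises to a double bond. C3-N5 is drawn single on both sides. The triple bond between N5 and C1 is drawn as a double bond on the right, and the formal charges on C3 and N5 are gone.

What is new in `C[C:1]1=[N:5][C:3](CC(C)C)=[CH:8][CH2:6]1`? It is a neutral ring of five atoms, closed by the new bond C1-C6. C6, still a methylene, now links C8 to C1, and the ring carries the isobutyl group at C3 and the methyl group at C1.

Both barriers are electronic energies in the gas phase, counted from the reactant at its lowest located minimum, on geometries from B3LYP-D3(BJ)/def2-SVP. At M06-2X/def2-TZVP this step's barrier is 13.2 kcal/mol, at ωB97M-V/def2-TZVP 10.0 kcal/mol: a move by -3.2 kcal/mol. Eight of ten of the 66 steps of its class computed alike show a move between -3.2 kcal/mol and -2.6 kcal/mol, with a median of -2.8 kcal/mol: this step lies at the lower edge of that span. In eight of ten or more of these steps the class's median, added to the barrier at M06-2X/def2-TZVP, gave the barrier at ωB97M-V/def2-TZVP to within 0.4 kcal/mol: on a next step of the class computed alike allow for that much. This step's own sum, 10.4 kcal/mol, misses its barrier at ωB97M-V/def2-TZVP by 0.4 kcal/mol: within the allowance; taken as it is, the barrier at M06-2X/def2-TZVP misses that at ωB97M-V/def2-TZVP by 3.2 kcal/mol; this step is one of the 66 steps counted.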